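`C[C@H:5]([CH:8]=[CH2:6])[O:7][C:2](C)=[CH2:3]`

What does exchanging the methyl group on C5 for a chloro group do to the barrier and the transition state of the boat rearrangement `C[C@H:5]([CH:8]=[CH2:6])[O:7][C:2](C)=[CH2:3]>>C/[CH:5]=[CH:8]/[CH2:6][CH2:3][C:2](C)=[O:7]`, set beside `C[C:2]([O:7][C@@H:5](Cl)[CH:8]=[CH2:6])=[CH2:3]>>C[C:2](=[O:7])[CH2:3][CH2:6]/[CH:8]=[CH:5]/Cl`?

The drawn reactants are `[CH2:6]=[CH:8][C@@H:5](C)[O:7][C:2](=[CH2:3])C` and `[CH2:6]=[CH:8][C@H:5](Cl)[O:7][C:2](=[CH2:3])C`. In both, C5 carries a hydrogen, O7, C8 and the varied group, while C2 carries O7, a methyl group and the double bond to C3. The varied group therefore stands directly on an atom that loses a bond. O7-C5 breaks and C3-C6 forms, C2-O7 and C5-C8 each rise to a double bond, and C3-C2 and C8-C6 each drop to a single bond. The reacting atoms form a ring of six atoms, a boat in both members.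

From the structures the forecaster expected a polarized transition state, with positive character gathering on C5 as the carbon-oxygen bond lengthens. The forecaster reasoned that a methyl group would support this positive character by releasing electrons. It also reasoned that the methyl group would give a more substituted product alkene and that the transition state would feel some of that stabilization. The forecaster argued that a chloro group would work against the positive character by inductive withdrawal. It thought that the lone-pair donation of chlorine would be too weak to make up for this. The forecaster assumed that the chloro reactant would have a ground-state stabilization from the oxygen lone pair and the carbon-chlorine bond, and that breaking the carbon-oxygen bond would lose it. The forecaster concluded that the methyl member would have the lower barrier and guessed the size of the gap.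

What follows is electronic energy at ωB97M-V/def2-TZVP on geometries from B3LYP-D3(BJ)/def2-SVP in the gas phase wherever nothing else is named, with each barrier counted from the reactant at its lowest located minimum. On the order of the two barriers: the blind forecast that the methyl member would have the lower barrier holds: the barrier in electronic energy above the reactant at its lowest located minimum at ωB97M-V/def2-TZVP//B3LYP-D3(BJ)/def2-SVP in the gas phase for the methyl member, 33.9 kcal/mol, is lower than that for the chloro member, 38.2 kcal/mol. The blind forecast of 2.5 kcal/mol for the gap by which the methyl member would lie below the other, both barriers taken in electronic energy above the reactant at its lowest located minimum at ωB97M-V/def2-TZVP//B3LYP-D3(BJ)/def2-SVP in the gas phase, came out 1.8 kcal/mol too small, which counts as a hit. In the calculation, the barrier in electronic energy above the reactant at its lowest located minimum at ωB97M-V/def2-TZVP//B3LYP-D3(BJ)/def2-SVP in the gas phase of the chloro member lies 4.3 kcal/mol above that of the methyl member.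

The varied group stands on C5. The bond to ask about is O7-C5. By bond order is meant the Wiberg bond order in the IAO basis, at B3LYP-D3(BJ)/def2-SVP. The two members are about the same in the O7-C5 distance, the mean share of their change in bond order that the two forming and breaking bonds have made and the synchronicity, all at the transition state.

C6 stands one atom away from C5, with C8 between them. The forming bond C3-C6 is the next to ask about. The optimised structures have C3-C6 at 2.44 Å at the transition state of the methyl member, and C3-C6 at 2.47 Å at the transition state of the chloro member.

Taking each member alone, O7-C5 is further along than C3-C6 at the transition state of the methyl member, and at the transition state of the chloro member, O7-C5 is further along than C3-C6. On the position along the path, the transition state is central in both members.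

Both products keep the varied group on C5, now part of the C5-C8 double bond. The methyl member comes to a reaction energy of -19.7 kcal/mol in electronic energy between the separate, relaxed molecules of the two sides at ωB97M-V/def2-TZVP//B3LYP-D3(BJ)/def2-SVP in the gas phase for the methyl member. The chloro member comes to a reaction energy of -18.7 kcal/mol in electronic energy between the separate, relaxed molecules of the two sides at ωB97M-V/def2-TZVP//B3LYP-D3(BJ)/def2-SVP in the gas phase for the chloro member.

For comparison, the barrier in electronic energy above the reactant at its lowest located minimum at B3LYP-D3(BJ)/def2-SVP in the gas phase for the methyl member, 27.4 kcal/mol, is lower than that for the chloro member, 33.2 kcal/mol.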